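In `[CH2:4]=[CH:5][C@H:7]([O:2][C:1](=[NH:6])C(Cl)(Cl)Cl)C(C)(C)C` the new bond N6-C4 has to form and O2-C7 has to break. C7 carries the tert-butyl group, O2 and the alkene carbons C5 and C4; C1 carries the trichloromethyl group, O2 and the nitrogen N6. Around the two bonds that change outright, C1-O2 rises to a double bond and N6-C1 drops to a single bond. In the same step C7-C5 rises to a double bond and C5-C4 drops to a single bond. In `CC(C)(C)/[CH:7]=[CH:5]\[CH2:4][NH:6][C:1](=[O:2])C(Cl)(Cl)Cl` the nitrogen N6 is bonded to C4, and the double bond joins C7 and C5. As drawn, from left to right, this step is a [3,3]-sigmatropic rearrangement of an allylic imidate to an amide (the Overman type).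

At the saddle point the reacting atoms N6, C1, O2, C7, C5 and C4 form a ring of six atoms with a chair shape. This saddle point and the minima on both sides were optimised at B3LYP-D3(BJ)/def2-SVP, and every other level here is a single point on those geometries. What does each of these levels do to the barrier, and in which direction? How high is the barrier at each of them? What reaction energy does each give? What follows is electronic energy at B3LYP-D3(BJ)/def2-SVP in the gas phase wherever nothing else is named, with each barrier counted from the reactant at its lowest located minimum.

The first single point keeps the density functional of the optimisation and changes the basis set. In electronic energy in the gas phase, the change from B3LYP-D3(BJ)/def2-SVP to B3LYP-D3(BJ)/6-31G(d)//B3LYP-D3(BJ)/def2-SVP lowers the barrier, counted from the reactant at its lowest located minimum, by 2.2 kcal/mol. The second keeps that basis set and changes the density functional. In electronic energy in the gas phase, the change from B3LYP-D3(BJ)/def2-SVP to M06-2X/6-31G(d)//B3LYP-D3(BJ)/def2-SVP raises the barrier, counted from the reactant at its lowest located minimum, by 7.6 kcal/mol. The third keeps the density functional of the second and changes the basis set. In electronic energy in the gas phase, the change from B3LYP-D3(BJ)/def2-SVP to M06-2X/def2-TZVP//B3LYP-D3(BJ)/def2-SVP raises the barrier, counted from the reactant at its lowest located minimum, by 7.9 kcal/mol. The fourth brings another density functional on that same basis set. In electronic energy in the gas phase, the change from B3LYP-D3(BJ)/def2-SVP to ωB97M-V/def2-TZVP//B3LYP-D3(BJ)/def2-SVP raises the barrier, counted from the reactant at its lowest located minimum, by 6.4 kcal/mol.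

Now the barriers themselves, in the same order of levels. With the saddle point and the minima on both sides kept as optimised at B3LYP-D3(BJ)/def2-SVP, the barrier in electronic energy above the reactant at its lowest located minimum in the gas phase comes to 36.8 kcal/mol at B3LYP-D3(BJ)/def2-SVP, 34.5 kcal/mol at B3LYP-D3(BJ)/6-31G(d), 44.4 kcal/mol at M06-2X/6-31G(d), 44.7 kcal/mol at M06-2X/def2-TZVP and 43.2 kcal/mol at ωB97M-V/def2-TZVP.

The step as a whole, from reactant to product, remains. The calculation assigns it a -12.8 kcal/mol reaction energy in electronic energy between the separate, relaxed molecules of the two sides at B3LYP-D3(BJ)/def2-SVP in the gas phase. Next comes a -13.3 kcal/mol reaction energy in electronic energy between the separate, relaxed molecules of the two sides at B3LYP-D3(BJ)/6-31G(d)//B3LYP-D3(BJ)/def2-SVP in the gas phase. The third entry is a -10.8 kcal/mol reaction energy in electronic energy between the separate, relaxed molecules of the two sides at M06-2X/6-31G(d)//B3LYP-D3(BJ)/def2-SVP in the gas phase. Then comes a -10.7 kcal/mol reaction energy in electronic energy between the separate, relaxed molecules of the two sides at M06-2X/def2-TZVP//B3LYP-D3(BJ)/def2-SVP in the gas phase. The last entry is a -10.9 kcal/mol reaction energy in electronic energy between the separate, relaxed molecules of the two sides at ωB97M-V/def2-TZVP//B3LYP-D3(BJ)/def2-SVP in the gas phase.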